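Look at the groups on the reacting atoms in `CO[C@@:9]1(c2ccco2)[CH:6]=[CH:2][C:3]1=O>>CO/[C:9](c1ccco1)=[CH:6]/[CH:2]=[C:3]=O`: a methoxy group and a furan ring on C9, a carbonyl oxygen on C3. The step drawn here, read from left to right, is an electrocyclic ring opening of a cyclobutenone to a vinylketene. What else do you see on that ring? C6 and C2 carry one hydrogen each and share the ring double bond, while C9 carries no hydrogen at all. You can trace the four-membered ring from C9 to C6, on to C2, on to C3 and back to C9, and the furan ring is joined to C9 through its carbon next to the furan oxygen. Which bond goes? C3-C9 breaks, and the ring opens between the carbonyl carbon and the carbon with the two groups. What is new in the product, `CO/[C:9](=[CH:6]/[CH:2]=[C:3]=O)c1ccco1`? C6-C9 rises to a double bond, C2-C6 drops to a single bond, and C3-C2 rises to a double bond. C3 now bears two double bonds, one to C2 and one to its oxygen, and C9 now bears a double bond to C6 beside its methoxy group and furan ring. The geometries come from B3LYP-D3(BJ)/def2-SVP; the barriers, electronic energies in the gas phase, count from the minimum at the reactant end of the path. -0.3 kcal/mol: by so much this step's barrier moves from B3LYP/def2-SVP, 20.6 kcal/mol, to B3LYP-D3(BJ)/def2-SVP, 20.3 kcal/mol. Its class, 96 steps computed alike, has a median of -0.6 kcal/mol for that change, with eight of ten from -1.0 kcal/mol to -0.3 kcal/mol: this step lies at the upper edge of that span. For a next step of this class computed alike: add the class's median to the barrier at B3LYP/def2-SVP and allow for 0.4 kcal/mol: in eight of ten or more of these steps the sum lay that near the barrier at B3LYP-D3(BJ)/def2-SVP. Two distances for this step: 0.3 kcal/mol between its barriers at B3LYP/def2-SVP and at B3LYP-D3(BJ)/def2-SVP as they stand, 0.3 kcal/mol once the median is added (20.0 kcal/mol): the latter is within the allowance. This step is itself among the 96 steps counted.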